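`O=[c:3]1[o:8][n:7][c:1](-[c:5]2cccc(Cc3ccccc3)c2)[o:9]1`

The reactant is a five-membered ring holding two carbons, two oxygens and one nitrogen, with an aryl group on it. C3 is a carbonyl carbon set between the ring oxygens O8 and O9. N7 has O8 and C1 as its neighbours, and C1 carries O9 and the aryl carbon C5. On that aryl ring a benzyl group sits meta to C5. The step as drawn is `O=[c:3]1[o:8][n:7][c:1](-[c:5]2cccc(Cc3ccccc3)c2)[o:9]1>>O=[C:3]=[O:8].c1ccc(Cc2ccc[c:5]([N:7]=[C:1]=[O:9])c2)cc1`. The step drawn here, read from left to right, is a loss of carbon dioxide from a dioxazolone to an isocyanate (the Lossen type). Reading the two sides against each other, C5-N7 forms, while C5-C1, N7-O8 and C3-O9 break. C1-O9 rises to a double bond, and O8-C3 rises to a double bond. So C3 leaves with O8 and the carbonyl oxygen as carbon dioxide, and O9 stays on C1.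

A blind forecaster reasoned that N7-O8 was the weakest link, and it expected C3-O9 to go along with it. So the ring should open first. The forecaster judged the move of the aryl group from C1 to N7 to be more demanding. C5-C1 and C5-N7 should lag and change mostly past the saddle point. That would give a path in two stages through a single transition state. The forecaster judged the transition state central, roughly midway along the ring opening. The forecaster reasoned that this ring would lose carbon dioxide on heating, and it guessed the barrier on that ground.

From here on, barriers are counted from the minimum at the reactant end of the path; unless something else is named they are given in electronic energy, in the gas phase, at B3LYP-D3(BJ)/def2-SVP. Throughout, charges are IAO charges and bond orders are Wiberg bond orders in the IAO basis. Start with the bonds around C5, N7 and C3: 1% into the stretch of the path in which the bonds change, the electronic energy at B3LYP-D3(BJ)/def2-SVP in the gas phase stands at 10.4 kcal/mol above the minimum at the reactant end of the path; C5-N7 is 2.40 Å long (bond order 0.01), C5-C1 is 1.50 Å long (0.99), N7-O8 is 1.46 Å long (0.95), C3-O9 is 1.49 Å long (0.86).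

Where does the transition state lie? The transition state comes at 34% of the stretch of the path in which the bonds change. The calculation gives a 44.9 kcal/mol barrier in electronic energy above the minimum at the reactant end of the path at ωB97M-V/def2-TZVP//B3LYP-D3(BJ)/def2-SVP in the gas phase. The path's own figure is a 42.0 kcal/mol barrier in electronic energy above the minimum at the reactant end of the path at B3LYP-D3(BJ)/def2-SVP in the gas phase. The blind forecast of 30.0 kcal/mol for the barrier in electronic energy above the minimum at the reactant end of the path at B3LYP-D3(BJ)/def2-SVP in the gas phase was 12.0 kcal/mol too low. On the position of the saddle point, the blind forecast that the transition state would be central holds: judged by how far the bond changes have come at the transition state, 45% on average (under 40% early, over 60% late), the transition state is central; the per cent of the stretch says where it lies on the way, which is another measure.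

Do the four bonds change together, or one after the other? The blind forecast that the path would run in two stages does not hold: the path runs in one stage. On sequence, the forecast that N7-O8 would change before C5-C1 along the path holds: along the path N7-O8 changes before C5-C1. Turning to the carbonyl carbon, along the path C3-O9 changes before C5-C1. For the two ring bonds that go, C3-O9 is half changed at 19% of the stretch of the path in which the bonds change, and N7-O8 is half changed at 27% of that stretch. On the aryl side, C5-N7 is half changed at 58% of that stretch, and C5-C1 is half changed at 59% of that stretch.

Now turn to C5 and its two neighbours, C1 and N7: 98% into the stretch of the path in which the bonds change, the electronic energy at B3LYP-D3(BJ)/def2-SVP in the gas phase stands at 18.2 kcal/mol below the minimum at the reactant end of the path; C5-N7 is 1.45 Å long (bond order 0.92), C5-C1 is 2.05 Å long (0.08), N7-O8 is 2.75 Å long (0.00), C3-O9 is 2.56 Å long (0.01). At 98% of that stretch the path is not yet at its end: the energy there lies 29.4 kcal/mol above the minimum at the product end of the path. The step has a reaction energy of -47.6 kcal/mol in electronic energy between the minima at the two ends of the path at B3LYP-D3(BJ)/def2-SVP in the gas phase.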